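Rings first, then your question of what it costs to swing one ring past another. In `c1[c:7](-[c:4]2[n:6]([n:1]c(c2)-c2c(c3ccoc3cc2)OC)-[c:3]2[cH:5]cc(c[c:2]2C)C)cccc1`, compound P, a five-membered ring with adjacent nitrogens carries a benzene ring on N6, and the single bond N6-C3 serves as the axis. In `c12n([C@@H](O)[C@@H](O)CC)[c:10]([c:15](-[c:13]3[cH:11]ccc[c:16]3[CH3:12])[c:17](-[c:14]3ccncc3)c2cccc1)=[O:9]`, compound Q, a six-membered ring holding a ring nitrogen and a carbonyl group is fused to a benzene ring, and it carries a further benzene ring through the single bond C13-C15, the axis in this case.

Each shows the passage of two linked aromatic rings through a common plane. Here is what the drawings share: on one side of either axis sits a benzene ring whose flanking atoms carry unequal groups, and on the other side sits a ring whose flanking atoms also carry unequal groups. Here is what separates them: the axis of compound P runs from a nitrogen to a carbon and leaves a five-membered ring, whereas the axis of compound Q runs from carbon to carbon and leaves a six-membered ring. Compound P also has a further methyl group at the benzene atom opposite C3, on the line of the axis. Elsewhere, compound P carries a benzene ring fused to a furan ring, with a methoxy group beside the link, and compound Q carries a chain with hydroxyl groups on its ring nitrogen.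

The origin of energies and coordinates is OrbMol v2, which is a neural network potential. Take compound P first, and keep your eye on the atoms flanking the axis. Around N6-C3 of compound P, C2 bears a methyl group, C5 bears a hydrogen, C4 bears an aryl ring and N1 is bare. The aryl ring on C4 is a plain phenyl ring. At the top C4 of compound P faces C5 and N1 faces C2. The twist of one ring against the other of compound P moves from about 65° through 1° at the top to about 60°. A turn about C4-C7 of compound P comes with the motion. At the top, where C4 of compound P meets C5, C7···H5 is down to 2.22 Å. Numbers mean gas-phase electronic energy, measured from the first minimum. Getting over the top takes a 9.4 kcal/mol barrier for compound P. Each barrier comes from one starting conformer only. The end of compound P lies at 0.1 kcal/mol against the start, which counts as level. The potential approximates ωB97M-V/def2-TZVPD.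

Now follow the same steps through the other drawing. Around C13-C15 of compound Q, C16 bears a methyl group, C11 bears a hydrogen, C17 bears an aryl ring and C10 bears a carbonyl oxygen. The aryl ring on C17 is a pyridine ring, joined at the carbon opposite its nitrogen. Going through the plane brings C16 of compound Q past C10 and C11 past C17. At the outset the twist of one ring against the other of compound Q is about 70°, at the top 9°, at the finish about 70°. C17-C14 of compound Q turns as well on the way. At the top, where C16 of compound Q meets C10, H12···O9 is down to 2.26 Å. This passage demands a barrier of 27.6 kcal/mol for compound Q. A single transition state was computed for each molecule, and others may exist. End minus start of compound Q is 0.2 kcal/mol, too little to call one the lower. The molecules differ in more than the groups beside the axis. Now put the climbs side by side, and your question has its answer. Compound Q has the higher barrier, 18.2 kcal/mol above that of compound P.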